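`CS(=O)(=O)/[CH:2]=[CH:3]/[CH:1]=[CH2:7].O=[N+]([O-])[C:6]#[C:5]C(F)(F)F>>CS(=O)(=O)[C@@H:2]1[CH:3]=[CH:1][CH2:7][C:5](C(F)(F)F)=[C:6]1[N+](=O)[O-]`

`C/[CH:2]=[CH:3]/[CH:1]=[CH2:7].O=[N+]([O-])[C:6]#[C:5]C(F)(F)F>>C[C@H:2]1[CH:3]=[CH:1][CH2:7][C:5](C(F)(F)F)=[C:6]1[N+](=O)[O-]`

Read from left to right, both reactions drawn here are of one class: each is a Diels-Alder reaction with an alkyne as the dienophile.

The single change between the two structures is the group on C2: the methylsulfonyl member has a methylsulfonyl group there, a sulfur carrying two oxygens and a methyl, and the methyl member has a plain methyl group. Everything else in the two drawings is the same, apart from the hand drawn at C2 in the products, which is arbitrary, as each reaction gives both enantiomers.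

Start with the diene. It is an open chain of four carbons in the order C2, C3, C1, C7, with double bonds at C2-C3 and C1-C7. C7 is a bare methylene end, and C2 is the opposite end of the chain.

The other molecule is the same in both reactions: an alkyne with C5 and C6 joined by the triple bond, a trifluoromethyl group on C5 and a nitro group on C6.

In both reactions two new carbon-carbon bonds form, C7-C5 and C2-C6, and no bond is drawn as breaking. C1-C3 rises to a double bond, C7-C1 and C3-C2 each drop to a single bond, and C5-C6 ends up as a double bond.

The changed group sits directly on a reacting atom: C2 is one of the carbons that takes on a new bond.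

Each product is a six-membered carbon ring, running C2, C3, C1, C7, C5, C6. Its two double bonds lie opposite each other, and the changed group stands on the ring carbon next to the one bearing the nitro group.

At 1.0 kcal/mol or less a gap counts as too close to call; the energies at both levels rest on the geometries optimised at B3LYP-D3(BJ)/def2-SVP; either member's barrier starts from the separated molecules; the barriers are given in electronic energy, in the gas phase.

At M06-2X/def2-TZVP, the methylsulfonyl member has a barrier of 12.3 kcal/mol and the methyl member one of 5.5 kcal/mol: the methyl member has the lower barrier, by 6.8 kcal/mol.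

For the methylsulfonyl member the barrier at ωB97M-V/def2-TZVP is 12.8 kcal/mol, for the methyl member it is 6.7 kcal/mol; the methyl member's is the lower by 6.1 kcal/mol.

Going from M06-2X/def2-TZVP to ωB97M-V/def2-TZVP, the barrier of the methylsulfonyl member moves by +0.5 kcal/mol, that of the methyl member by +1.2 kcal/mol; taken as the methyl member's barrier less the methylsulfonyl member's, the gap is -6.8 kcal/mol at M06-2X/def2-TZVP and -6.1 kcal/mol at ωB97M-V/def2-TZVP, a move of 0.7 kcal/mol.

Over 248 counted pairs, made of 278 reactions of this class, the same change of level moves a barrier by 0.4 kcal/mol in the median and a pair's gap by 0.2 kcal/mol, sizes without sign; eight of ten gaps move by 0.4 kcal/mol or less; taken over the 150 pairs whose gap is called at M06-2X/def2-TZVP: the same order at ωB97M-V/def2-TZVP in 142, the other order in none, too close to call in 8; this pair is among those counted.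

For a further pair of this class, the gap at M06-2X/def2-TZVP stands for the gap at ωB97M-V/def2-TZVP, give or take 0.4 kcal/mol in eight cases of ten; the barriers themselves move at least twice as far: 0.4 kcal/mol in the median against 0.2 kcal/mol; these numbers leave aside how near either level comes to the truth.

This pair's own move of the gap, 0.7 kcal/mol, lies beyond the 0.4 kcal/mol that covers eight cases of ten; the order of the two holds, with the methyl member the lower at M06-2X/def2-TZVP as at ωB97M-V/def2-TZVP.

How often such an estimate holds was counted on some computed cases of the class; for further cases it may hold less often.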